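Take `CC(C)C[CH2:3][c:5]1[n:7][o:4][c:1](=O)[o:2]1>>CC(C)C[CH2:3][N:7]=[C:5]=[O:2].O=[C:1]=[O:4]` and list what has to be made and broken: C3-N7 has to form, and C3-C5, N7-O4 and C1-O2 have to break. As drawn, from left to right, this step is a loss of carbon dioxide from a dioxazolone to an isocyanate (the Lossen type).

The starting molecule is neutral and holds one five-membered ring of two carbons, two oxygens and one nitrogen. Going round the ring, the atoms are C5, N7, O4, C1 and O2, and O2 is joined back to C5. C1 stands between the two ring oxygens, O4 and O2, and carries a carbonyl oxygen outside the ring. C5 stands between N7 and O2 and carries the one substituent on the ring, an isopentyl chain. That chain is joined to C5 through its methylene carbon C3; from C3 it runs through a second methylene group to a carbon bearing two methyl groups. N7 has no substituent and is bonded to C5 and O4, and O4 links it to C1.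

Three bonds break and one forms. C3-C5 breaks and C3-N7 forms, so the chain ends up on the nitrogen in place of the ring carbon. N7-O4 and C1-O2 are both ring bonds, so the ring opens in two places and the five ring atoms divide into two fragments. No bond to hydrogen changes, and the chain beyond C3 has no bond on the list. C5-O2 rises to a double bond, and so does O4-C1. One molecule gives two: in the isocyanate, N7 bears the chain through C3 and a double bond to C5, and C5 has double bonds to N7 and O2; in carbon dioxide, C1 has double bonds to O4 and to its carbonyl oxygen.

In this class one molecule passes through the saddle point; level, geometries and harmonic frequencies: B3LYP-D3(BJ)/def2-SVP; an ideal gas, 298.15 K, 1 atm; barriers count from the reactant at its lowest located minimum. The Gibbs free energy of activation is the electronic barrier plus the changes in zero-point energy and thermal enthalpy, plus the entropy term, which is minus the temperature times the change in entropy. This reaction's barrier: 39.2 kcal/mol in electronic energy, 35.1 kcal/mol in free energy; the correction is -4.1 kcal/mol. The entropy term alone comes to -1.5 kcal/mol: a single molecule keeps its translation and nearly all its rotation on the way to the saddle point. In the 233 reactions counted for this class the median correction is -4.2 kcal/mol, four in five from -4.8 kcal/mol to -3.7 kcal/mol; here it lies inside that range. For a further reaction of the class: its electronic barrier less 4.2 kcal/mol, margin 0.6 kcal/mol: enough in at least four of five counted reactions. For this reaction the median correction gives 35.0 kcal/mol, the computed barrier 35.1 kcal/mol: a gap of 0.1 kcal/mol, inside the margin.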